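Question: how high is the barrier of the step below, and how far does that number differ from one level of theory to the next?

Drawn in full, the step is `CCOc1cccc([C:6]2=[CH:10][C:9](=[O:4])[C:8](=[O:3])[O:5]2)c1>>CCOc1cccc([C:6]([CH:10]=[C:9]=[O:4])=[O:5])c1.[C-:8]#[O+:3]`. The reactant holds a five-membered ring of O5, C6, C10, C9 and C8. C6 bears a benzene ring, which carries an ethoxy group meta to C6, and C6 is double-bonded to C10. C9 bears the carbonyl oxygen O4. C8 bears the carbonyl oxygen O3 and sits between C9 and the ring oxygen O5. Two bonds break, O5-C8 and C8-C9, and both belong to C8, so this carbon departs with O3 as carbon monoxide and the ring opens to a chain. In the drawn product O5-C6 rises to a double bond, C10-C6 drops to a single bond, C9-C10 rises to a double bond and C8-O3 rises to a triple bond. As drawn, from left to right, this step is a loss of carbon monoxide from a furan-2,3-dione to an alpha-oxoketene.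

What remains open lies in the energies. How high is the saddle point above the reactant, and what separates the two sides of the step? The saddle point and the minima on both sides were optimised at B3LYP-D3(BJ)/def2-SVP in the gas phase, and each further level is a single point on those structures. For the numbers that now come, the level is B3LYP-D3(BJ)/def2-SVP in the gas phase and the energies are given in electronic energy, unless something else is named; a barrier is counted from the reactant at its lowest located minimum.

The reactant faces a barrier in electronic energy above the reactant at its lowest located minimum at B3LYP-D3(BJ)/def2-SVP in the gas phase that comes to 29.8 kcal/mol. The first single point brings a barrier in electronic energy above the reactant at its lowest located minimum at B3LYP/def2-SVP//B3LYP-D3(BJ)/def2-SVP in the gas phase that comes to 30.6 kcal/mol. Moving on to the next basis set, the calculation yields a barrier in electronic energy above the reactant at its lowest located minimum at B3LYP-D3(BJ)/def2-TZVP//B3LYP-D3(BJ)/def2-SVP in the gas phase that comes to 27.0 kcal/mol. Another functional on the original basis set brings a barrier in electronic energy above the reactant at its lowest located minimum at PBE0-D3(BJ)/def2-SVP//B3LYP-D3(BJ)/def2-SVP in the gas phase that comes to 36.2 kcal/mol. The series closes with a barrier in electronic energy above the reactant at its lowest located minimum at ωB97X-D/def2-SVP//B3LYP-D3(BJ)/def2-SVP in the gas phase that comes to 34.3 kcal/mol.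

What about the two ends of the path, the reactant on one side and the open chain with carbon monoxide on the other? The series opens here with a reaction energy in electronic energy between the separate, relaxed molecules of the two sides at B3LYP-D3(BJ)/def2-SVP in the gas phase that comes to 23.8 kcal/mol. Next stands a reaction energy in electronic energy between the separate, relaxed molecules of the two sides at B3LYP/def2-SVP//B3LYP-D3(BJ)/def2-SVP in the gas phase that comes to 21.3 kcal/mol. The following entry is a reaction energy in electronic energy between the separate, relaxed molecules of the two sides at B3LYP-D3(BJ)/def2-TZVP//B3LYP-D3(BJ)/def2-SVP in the gas phase that comes to 17.6 kcal/mol. Then comes a reaction energy in electronic energy between the separate, relaxed molecules of the two sides at PBE0-D3(BJ)/def2-SVP//B3LYP-D3(BJ)/def2-SVP in the gas phase that comes to 31.6 kcal/mol. The closing entry is a reaction energy in electronic energy between the separate, relaxed molecules of the two sides at ωB97X-D/def2-SVP//B3LYP-D3(BJ)/def2-SVP in the gas phase that comes to 23.7 kcal/mol.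

How far does each barrier stand from the one at the level of the optimised structures? Taking the levels in the same order, in electronic energy in the gas phase, the change from B3LYP-D3(BJ)/def2-SVP to B3LYP/def2-SVP//B3LYP-D3(BJ)/def2-SVP moves the barrier, counted from the reactant at its lowest located minimum, by 0.8 kcal/mol, which counts as about the same. For the second entry, in electronic energy in the gas phase, the change from B3LYP-D3(BJ)/def2-SVP to B3LYP-D3(BJ)/def2-TZVP//B3LYP-D3(BJ)/def2-SVP lowers the barrier, counted from the reactant at its lowest located minimum, by 2.8 kcal/mol. At the third, in electronic energy in the gas phase, the change from B3LYP-D3(BJ)/def2-SVP to PBE0-D3(BJ)/def2-SVP//B3LYP-D3(BJ)/def2-SVP raises the barrier, counted from the reactant at its lowest located minimum, by 6.4 kcal/mol. Closing the series, in electronic energy in the gas phase, the change from B3LYP-D3(BJ)/def2-SVP to ωB97X-D/def2-SVP//B3LYP-D3(BJ)/def2-SVP raises the barrier, counted from the reactant at its lowest located minimum, by 4.5 kcal/mol.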